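`CCOc1ccccc1-[n:9]1[n:7][n:2][c:4](C)[n:6]1`

Two bonds have to go here, C4-N2 and N9-N7, and the drawing shows no new bond between atoms that were apart: `CCOc1ccccc1-[n:9]1[n:7][n:2][c:4](C)[n:6]1>>CCOc1ccccc1[N-:9][N+:6]#[C:4]C.[N:7]#[N:2]`. As a synthetic chemist I start with the starting material, `CCOc1ccccc1-[n:9]1[n:7][n:2][c:4](C)[n:6]1`. It has a five-membered ring of N9, N7, N2, C4 and N6, with the aryl group on N9 and a methyl group on C4. The aryl ring carries an ethoxy group on the carbon next to the one bonded to N9.

Cut C4-N2 and N9-N7, and N7 and N2 leave as a molecule of dinitrogen, `N#N`. What remains is an open chain, `C[C:4]#[N+:6][N-:9]c1ccccc1OCC`: the aryl group on N9, N9 joined to N6, and N6 joined to C4, which keeps its methyl group. It is drawn with a negative charge on N9, a positive charge on N6 and a triple bond between N6 and C4.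

As drawn, from left to right, this step is a loss of dinitrogen from a 2,5-disubstituted tetrazole to a nitrile imine.

The saddle point and the minima on both sides were optimised at B3LYP-D3(BJ)/def2-SVP. The two other levels, PBE0-D3(BJ)/def2-SVP and PBE0-D3(BJ)/def2-TZVP, are single points on those geometries. How high is the barrier at each of the three levels? How far apart do they put it?

Unless something else is named, an energy here is an electronic energy at B3LYP-D3(BJ)/def2-SVP in the gas phase, and a barrier is counted from the reactant at its lowest located minimum.

The first swap keeps the basis set of the geometry's level and changes the functional. Set against B3LYP-D3(BJ)/def2-SVP, PBE0-D3(BJ)/def2-SVP//B3LYP-D3(BJ)/def2-SVP raises the barrier, counted from the reactant at its lowest located minimum, by 8.4 kcal/mol, both in electronic energy in the gas phase. The second swap changes both the functional and the basis set. Set against B3LYP-D3(BJ)/def2-SVP, PBE0-D3(BJ)/def2-TZVP//B3LYP-D3(BJ)/def2-SVP raises the barrier, counted from the reactant at its lowest located minimum, by 6.9 kcal/mol, both in electronic energy in the gas phase.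

Now for the barriers themselves, in the same order of levels and starting from the geometry's own. In the calculation, on the geometries optimised at B3LYP-D3(BJ)/def2-SVP, the saddle point's and those of the minima on both sides, the barrier in electronic energy above the reactant at its lowest located minimum in the gas phase comes to 38.2 kcal/mol at B3LYP-D3(BJ)/def2-SVP, 46.6 kcal/mol at PBE0-D3(BJ)/def2-SVP and 45.1 kcal/mol at PBE0-D3(BJ)/def2-TZVP.

What does the whole step cost, once the chain and the dinitrogen stand apart? The level of the geometries shows a reaction energy of 21.1 kcal/mol in electronic energy between the separate, relaxed molecules of the two sides at B3LYP-D3(BJ)/def2-SVP in the gas phase. The second level shows a reaction energy of 31.0 kcal/mol in electronic energy between the separate, relaxed molecules of the two sides at PBE0-D3(BJ)/def2-SVP//B3LYP-D3(BJ)/def2-SVP in the gas phase. The third level shows a reaction energy of 27.7 kcal/mol in electronic energy between the separate, relaxed molecules of the two sides at PBE0-D3(BJ)/def2-TZVP//B3LYP-D3(BJ)/def2-SVP in the gas phase. Outside that comparison, ωB97M-V/def2-TZVP, which benchmarks usually find more accurate, gives this step a reaction energy of +23.8 kcal/mol on the same geometries.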